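Look at the board, `[N-:8]=[N+:7]=[O:1].C[C:5]#[C:4]c1ccccc1F>>C[c:5]1[n:8][n:7][o:1][c:4]1-c1ccccc1F`, and ask what has to be made: two new bonds, O1-C4 and N8-C5.

As drawn, from left to right, this step is a 1,3-dipolar cycloaddition of nitrous oxide to an alkyne.

Which molecule brings which atoms? On the left you have nitrous oxide, `[N-:8]=[N+:7]=[O:1]`, an open chain with N7 in the middle, O1 at one end and N8 at the other. As drawn, N7 carries a formal plus charge and N8 a formal minus charge. Its partner is the alkyne `C[C:5]#[C:4]c1ccccc1F`, whose triple bond joins C4 and C5. What sits on those two carbons? C4 carries a phenyl ring with a fluorine on the ring carbon next to the point of attachment, and C5 carries a methyl group.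

On the right you have one molecule, `C[c:5]1[n:8][n:7][o:1][c:4]1-c1ccccc1F`, a ring of five atoms in the order O1, N7, N8, C5, C4, with neither formal charge left. The oxygen end of the chain now sits on the carbon with the fluorophenyl ring, and the nitrogen end on the carbon with the methyl group. And what has to be broken? No pair of atoms bonded on the left stands apart on the right. The triple bond between C4 and C5 is gone, and O1-N7 drops to a single bond.

A reaction energy here is the product side's energy less the reactant side's, taken between the separate, relaxed molecules of the two sides; the class is one in which two molecules become one; the level is B3LYP-D3(BJ)/def2-SVP in the gas phase, for geometries and harmonic frequencies too. This step's reaction energy is -43.3 kcal/mol in electronic energy and -39.9 kcal/mol with zero-point energy: a correction of +3.4 kcal/mol. The correction is a change in zero-point energy, the energy that every vibration keeps even at absolute zero: where two molecules join, part of their translation and rotation turns into new vibrations, which add to the product side's zero-point energy. Over 22,029 computed steps of every class in which two molecules become one (up to 28 non-hydrogen atoms), the corrections have their median at +4.5 kcal/mol; +3.4 kcal/mol to +5.6 kcal/mol holds four in five; so a step of no known class is estimated by its electronic reaction energy plus 4.5 kcal/mol, with 1.1 kcal/mol as the margin. That count is mostly of cycloadditions, though, and a whole class of any kind can lie outside its margin. In this class by itself 56 steps are counted: a median correction of +3.5 kcal/mol, with four in five from +3.2 kcal/mol to +3.9 kcal/mol; this step lies inside that range. Knowing the class sharpens the estimate: add 3.5 kcal/mol to the electronic reaction energy of a further step to reach the one with zero-point energy, margin 0.4 kcal/mol (how far that range reaches from its median); the margins told here describe the correction's spread, not the reaction energy's accuracy. For this step the coarser estimate is -38.8 kcal/mol, the computed value -39.9 kcal/mol: 1.1 kcal/mol away, inside the coarser rule's margin of 1.1 kcal/mol. With the class's median instead, -43.3 kcal/mol plus 3.5 kcal/mol makes -39.8 kcal/mol, 0.1 kcal/mol away from the computed -39.9 kcal/mol, inside the class's margin of 0.4 kcal/mol; of the two the class's rule lands nearer.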